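Note to self, both schemes up front: `C/[CH:11]=[CH:6]\O.[H]/N=[CH:8]\[NH:10]O>>[H]/N=[CH:8]\[C@H:11](C)[C@H:6](O)[NH:10]O` is the first reaction, and `C=[C:3]=[CH:9][C-:14]=[NH2+:13].[CH4:4]>>C=[CH:3]/[CH:9]=[C:14](/[NH2:13])[CH3:4]` is the second. Everything below gets read off the labels in those two drawings.

Start with the first reaction. One molecule going in is `C/[CH:11]=[CH:6]\O`: a short carbon chain with a methyl group on C11, a carbon-carbon double bond between C11 and C6, and a hydroxyl group on C6. The other is `[H]/N=[CH:8]\[NH:10]O`. Here C8 carries one hydrogen, has a double bond to an unlabelled nitrogen that bears a hydrogen of its own, and has a single bond to N10. N10 holds one hydrogen and a hydroxyl group.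

What has to happen? Look at the product, `[H]/N=[CH:8]\[C@H:11](C)[C@H:6](O)[NH:10]O`. Its backbone runs C8, C11, C6, N10 in a row. C8 and N10 start out as direct neighbours and end at opposite ends of that row, so the two carbons of the double bond have been put in between them. Going through the changes one at a time: C11-C8 forms. C6-N10 forms. N10-C8 breaks. C6-C11 drops to a single bond.

The labels also fix the direction of the insertion. The methyl-bearing C11 ends up on C8, and the hydroxyl-bearing C6 ends up on N10. Plenty stays put: the hydroxyl group on C6, the hydroxyl group on N10, the carbon-nitrogen double bond at C8, and every hydrogen on the atom where it started. The product has something new as well: C11 and C6 are both drawn as stereocentres. At the transition state the reacting atoms form a ring of four atoms.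

All barriers here stand at ωB97M-V/def2-TZVP on geometries from B3LYP-D3(BJ)/def2-SVP in the gas phase; each barrier is counted from the separated molecules. A frequency calculation at B3LYP-D3(BJ)/def2-SVP gives the zero-point and thermal terms; the temperature is 298.15 K. The barrier of the first reaction, kind by kind, in kcal/mol: 54.8 (electronic energy), 55.5 (with zero-point energy), 54.7 (enthalpy), 68.2 (free energy, harmonic, 1 atm), 66.5 (free energy, low modes after Grimme, 1 M).

The second reaction needs a fresh look at a very different drawing. Going in are `C=[C:3]=[CH:9][C-:14]=[NH2+:13]` and methane, `[CH4:4]`. The carbon skeleton of the larger molecule begins at an unlabelled methylene end, which has a double bond to C3. C3 has a double bond to C9, so two double bonds meet at C3. C9 holds one hydrogen and has a single bond to C14, and C14 has a double bond to N13. The formal charges sit side by side: negative on C14, positive on N13, with two hydrogens on N13. Methane is just C4 with its hydrogens, one of them named H4.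

Now the product, `C=[CH:3]/[CH:9]=[C:14](/[NH2:13])[CH3:4]`, which carries formal charges nowhere. C4 has become a methyl group on C14, and the former H4 sits on C3. Methane's bond has therefore been split, with its two halves going to C14 and C3, the two ends of a three-atom stretch. In labels: C4-H4 breaks. C4-C14 forms. C3-H4 forms. Three further bonds shift along the stretch: C14-N13 drops to a single bond, C14-C9 rises to a double bond, and C9-C3 drops to a single bond. N13 ends as an amino group on C14, and the double bond between the methylene end and C3 stays as drawn. At the transition state five of the six named atoms form a ring, and a bond that changes lies outside it.

The second reaction's barrier in kcal/mol: electronic energy 50.4; with zero-point energy 49.5; enthalpy 48.4; free energy (harmonic, 1 atm) 58.7; free energy (low modes after Grimme, 1 M) 56.7. From 1 atm to 1 M both free-energy barriers fall by 1.9 kcal/mol at 298.15 K (RT ln 24.46): in each reaction two molecules become one saddle point. Apart from the standard state, the last step moves the first reaction's barrier by +0.2 and the second's by -0.1 kcal/mol: the low modes' treatment after Grimme.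

Back to the two drawings, read next to each other. In each one a new carbon-carbon bond appears, a second new bond appears beside it, and one old bond is cut. Each ends as an open chain with nitrogen in it. The cut bond joins carbon to nitrogen in the first reaction and carbon to hydrogen in the second. The first reaction is drawn without formal charges throughout, while the second begins with a pair of them and ends with none. Oxygen appears in the first reaction alone. Its drawing holds eight heavy atoms, and the second reaction's holds six. Four bonds change in the first reaction and six in the second.

Reading where the hydrogens sit in both drawings, one or more of the bonds that form or break in the second reaction end at a hydrogen atom, in the first reaction none does; both start from two molecules and end as one; the two are paired because their electronic barriers lie within 5.0 kcal/mol, their heavy atoms within three, they share no molecule and are not of one class. In electronic energy the first reaction's barrier is the higher by 4.4 kcal/mol, in free energy (low modes after Grimme, 1 M) by 9.8 kcal/mol: the gap has grown by 5.4 kcal/mol. Step by step, the first reaction's barrier less the second's changes by +1.6 with zero-point energy, by +0.3 on the way to enthalpy, by +3.2 on the way to free energy and by +0.3 kcal/mol in the last step; a plus raises the first reaction's barrier against the second's. No other step moves the gap as far as the step to free energy does; in 42 of every 100 pairs of this kind (a hydrogen at the changing bonds in one reaction alone; both from two molecules to one) chosen as this one is, computed alike, in which one step leads at all, the same step leads. Going from enthalpy to free energy (harmonic, 1 atm) moves the first reaction's barrier by +13.5 and the second reaction's by +10.3 kcal/mol: the first reaction's step is the higher by 3.2 kcal/mol. Of the first reaction's step of +13.5 kcal/mol from enthalpy to free energy (harmonic, 1 atm), translation gives +10.8, rotation +5.8, the vibrations -3.1 kcal/mol. The second reaction: translation +10.0, rotation +2.3, vibrations -2.0 kcal/mol: together the step of +10.3 kcal/mol from enthalpy to free energy (harmonic, 1 atm). The gap between the two steps comes from the motion of whole molecules (translation and rotation), 4.3 kcal/mol; 1.1 kcal/mol of it is taken back by the vibrations; the larger of the two differences comes from the motion of whole molecules in 82 of 100 pairs of this kind in which this step leads. The zero-point step is the lower where a hydrogen is among the atoms whose bonds form or break, as in 67 of 100 pairs of this kind; here every pair of the kind is counted, whichever step leads, and only the two zero-point steps are compared.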